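`C1CCC(/[CH:8]=[CH:5]/[CH2:2][O:3][C:6]#[N:7])C1`

Let us begin with the bonds. N7-C8 forms and O3-C2 breaks; these are the one new bond and the one lost bond of this step. Look at the reactant, `C1CCC(/[CH:8]=[CH:5]/[CH2:2][O:3][C:6]#[N:7])C1`. You see a cyanate group hanging by its oxygen O3 on the methylene carbon C2, and next to C2 the double bond between C5 and C8, with C8 carrying the cyclopentyl ring. Now look at the product, `C1CCC([C@@H:8]([N:7]=[C:6]=[O:3])[CH:5]=[CH2:2])C1`. The nitrogen N7 sits on C8, the group has become an isocyanate, and C2 is a terminal alkene carbon. What happens to the bonds in between? C2-C5 rises to a double bond, and C5-C8 drops to a single bond. Inside the migrating group, C6-O3 rises to a double bond, while the triple bond N7-C6 is drawn as a double bond in the product. How are the reacting atoms arranged at the saddle point? They form a ring of six atoms: C2, O3, C6, N7, C8 and C5.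

How high is the barrier, and how does its value depend on the level you pick? Before any energy you need the convention: the level is B3LYP-D3(BJ)/def2-SVP in the gas phase and the energies are given in electronic energy, unless something else is named; a barrier is counted from the reactant at its lowest located minimum. All other levels are single points on the geometries optimised at that level.

Take the shifts level by level. To start, going from B3LYP-D3(BJ)/def2-SVP to B3LYP/6-31G(d)//B3LYP-D3(BJ)/def2-SVP, in electronic energy in the gas phase, moves the barrier, counted from the reactant at its lowest located minimum, by 0.6 kcal/mol, which counts as about the same. Next, going from B3LYP-D3(BJ)/def2-SVP to B3LYP-D3(BJ)/def2-TZVP//B3LYP-D3(BJ)/def2-SVP, in electronic energy in the gas phase, lowers the barrier, counted from the reactant at its lowest located minimum, by 2.6 kcal/mol. With another name in front of that basis set, going from B3LYP-D3(BJ)/def2-SVP to PBE0-D3(BJ)/def2-TZVP//B3LYP-D3(BJ)/def2-SVP, in electronic energy in the gas phase, moves the barrier, counted from the reactant at its lowest located minimum, by 1.0 kcal/mol, which counts as about the same. Then going from B3LYP-D3(BJ)/def2-SVP to ωB97M-V/def2-TZVP//B3LYP-D3(BJ)/def2-SVP, in electronic energy in the gas phase, raises the barrier, counted from the reactant at its lowest located minimum, by 4.1 kcal/mol. Finally, going from B3LYP-D3(BJ)/def2-SVP to ωB97X-D/6-311+G(d,p)//B3LYP-D3(BJ)/def2-SVP, in electronic energy in the gas phase, raises the barrier, counted from the reactant at its lowest located minimum, by 3.5 kcal/mol.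

And the barriers themselves? In the calculation, on the geometries optimised at B3LYP-D3(BJ)/def2-SVP, the saddle point's and those of the minima on both sides, the barrier in electronic energy above the reactant at its lowest located minimum in the gas phase comes to 13.2 kcal/mol at B3LYP-D3(BJ)/def2-SVP, 12.6 kcal/mol at B3LYP/6-31G(d), 10.6 kcal/mol at B3LYP-D3(BJ)/def2-TZVP, 14.2 kcal/mol at PBE0-D3(BJ)/def2-TZVP, 17.2 kcal/mol at ωB97M-V/def2-TZVP and 16.7 kcal/mol at ωB97X-D/6-311+G(d,p).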